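Question: how high is the barrier for turning `[N:3]#[C:1][C:7](=O)C=O` into `[C-]#[N+]C(=O)C=O`, and how does the number depend on the level at which it is evaluated?

At the saddle point the reacting atoms C7, C1 and N3 form a ring of three atoms, and every bond that matters lies in it. The labelled reaction is `O=C[C:7](=O)[C:1]#[N:3]>>O=C[C:7](=O)[N+:3]#[C-:1]`. In the reactant the ketone carbon C7 carries the cyano group through its carbon atom C1, and N3 is the free end. In the product the same two-atom unit is attached through nitrogen: N3 bears a formal positive charge and C1 a formal negative charge. Reading the two structures against each other, C7-N3 forms and C7-C1 breaks. The aldehyde group and the ketone oxygen on C7 are drawn the same on both sides, so the two-atom unit turns round at C7 while the rest of the skeleton stays as it is.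

Three things are open. How high is the barrier at the level that produced the geometries? What does the reaction energy come to there? What do the other levels give as single points on those same geometries?

The convention comes before any energy: the level is B3LYP-D3(BJ)/def2-SVP in the gas phase and the energies are given in electronic energy, unless something else is named; a barrier is counted from the minimum at the reactant end of the path. For the passage through the three-membered ring the calculation finds a 48.5 kcal/mol barrier in electronic energy above the minimum at the reactant end of the path at B3LYP-D3(BJ)/def2-SVP in the gas phase. Between reactant and isocyanide product lies a reaction energy of 11.4 kcal/mol in electronic energy between the minima at the two ends of the path at B3LYP-D3(BJ)/def2-SVP in the gas phase.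

Now the other levels, one after another. With the dispersion term left out, the single points yield a 48.6 kcal/mol barrier in electronic energy above the minimum at the reactant end of the path at B3LYP/def2-SVP//B3LYP-D3(BJ)/def2-SVP in the gas phase, together with a reaction energy of 11.7 kcal/mol in electronic energy between the minima at the two ends of the path at B3LYP/def2-SVP//B3LYP-D3(BJ)/def2-SVP in the gas phase. Set against the geometry's own level, in electronic energy in the gas phase, the change from B3LYP-D3(BJ)/def2-SVP to B3LYP/def2-SVP//B3LYP-D3(BJ)/def2-SVP moves the barrier, counted from the minimum at the reactant end of the path, by 0.1 kcal/mol, which counts as about the same.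

The next level evaluates the step as a 43.2 kcal/mol barrier in electronic energy above the minimum at the reactant end of the path at M06-2X/def2-TZVP//B3LYP-D3(BJ)/def2-SVP in the gas phase, and the two ends of the path are separated by a reaction energy of 10.3 kcal/mol in electronic energy between the minima at the two ends of the path at M06-2X/def2-TZVP//B3LYP-D3(BJ)/def2-SVP in the gas phase. As for the shift, in electronic energy in the gas phase, the change from B3LYP-D3(BJ)/def2-SVP to M06-2X/def2-TZVP//B3LYP-D3(BJ)/def2-SVP lowers the barrier, counted from the minimum at the reactant end of the path, by 5.3 kcal/mol.

The remaining level assigns the step a 42.9 kcal/mol barrier in electronic energy above the minimum at the reactant end of the path at ωB97M-V/def2-TZVP//B3LYP-D3(BJ)/def2-SVP in the gas phase, and it comes with a reaction energy of 10.7 kcal/mol in electronic energy between the minima at the two ends of the path at ωB97M-V/def2-TZVP//B3LYP-D3(BJ)/def2-SVP in the gas phase. Here in electronic energy in the gas phase, the change from B3LYP-D3(BJ)/def2-SVP to ωB97M-V/def2-TZVP//B3LYP-D3(BJ)/def2-SVP lowers the barrier, counted from the minimum at the reactant end of the path, by 5.5 kcal/mol.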